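Student: If a paper quotes a barrier for this hydrogen shift, how far does the number depend on the level that was used?

Tutor: Let us begin with the molecule, `FC(F)(F)O[CH2:1]/[CH:2]=[CH:4]\[CH:7]=[CH2:6]`. C1 is a saturated carbon that carries the migrating hydrogen H1 and an oxygen, and that oxygen bears a trifluoromethyl group. Next to C1 stands C2, which is drawn with a double bond to C4. C4 is joined by a single bond to C7, and C7 has a double bond to the terminal methylene carbon C6. The chain thus runs from a carbon bearing oxygen at one end to an unsubstituted methylene at the other.

The product is `FC(F)(F)O/[CH:1]=[CH:2]/[CH:4]=[CH:7]\[CH3:6]`. Reading the two drawings side by side tells us what must happen. H1-C1 breaks and H1-C6 forms, so C6 becomes a methyl group. C1-C2 rises to a double bond, and C4-C7 rises to a double bond. C2-C4 drops to a single bond, and C7-C6 drops to a single bond. The oxygen now sits on a doubly bonded carbon, and the trifluoromethyl group is untouched.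

Two things are open. How high is the saddle point above the starting diene? And what does each of the other levels make of the same saddle point and minima?

A word on conventions comes before any energy: what follows is electronic energy at B3LYP-D3(BJ)/def2-SVP in the gas phase wherever nothing else is named, with each barrier counted from the minimum at the reactant end of the path. The other levels are single points on those optimised structures.

For the hydrogen transfer, the calculation finds that the barrier in electronic energy above the minimum at the reactant end of the path in the gas phase, always with the saddle point and the minima on both sides as optimised at B3LYP-D3(BJ)/def2-SVP, comes to 30.2 kcal/mol at B3LYP-D3(BJ)/def2-SVP, 31.7 kcal/mol at B3LYP-D3(BJ)/6-31G(d), 29.4 kcal/mol at PBE0-D3(BJ)/def2-TZVP and 34.1 kcal/mol at ωB97X-D/6-311+G(d,p).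

What about the two ends of the path? The geometry's own level yields a reaction energy in electronic energy between the minima at the two ends of the path at B3LYP-D3(BJ)/def2-SVP in the gas phase that comes to -3.4 kcal/mol. With the other basis set one obtains a reaction energy in electronic energy between the minima at the two ends of the path at B3LYP-D3(BJ)/6-31G(d)//B3LYP-D3(BJ)/def2-SVP in the gas phase that comes to -3.1 kcal/mol. Next comes a reaction energy in electronic energy between the minima at the two ends of the path at PBE0-D3(BJ)/def2-TZVP//B3LYP-D3(BJ)/def2-SVP in the gas phase that comes to -3.7 kcal/mol. The remaining level has a reaction energy in electronic energy between the minima at the two ends of the path at ωB97X-D/6-311+G(d,p)//B3LYP-D3(BJ)/def2-SVP in the gas phase that comes to -2.3 kcal/mol.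

Now to your question proper, the shifts against the geometry's own level, taken in the same order. In electronic energy in the gas phase, the change from B3LYP-D3(BJ)/def2-SVP to B3LYP-D3(BJ)/6-31G(d)//B3LYP-D3(BJ)/def2-SVP raises the barrier, counted from the minimum at the reactant end of the path, by 1.5 kcal/mol. In electronic energy in the gas phase, the change from B3LYP-D3(BJ)/def2-SVP to PBE0-D3(BJ)/def2-TZVP//B3LYP-D3(BJ)/def2-SVP moves the barrier, counted from the minimum at the reactant end of the path, by 0.7 kcal/mol, which counts as about the same. In electronic energy in the gas phase, the change from B3LYP-D3(BJ)/def2-SVP to ωB97X-D/6-311+G(d,p)//B3LYP-D3(BJ)/def2-SVP raises the barrier, counted from the minimum at the reactant end of the path, by 3.9 kcal/mol.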